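The forecaster thought at once of a ring closure in which both ends of one molecule add across the double bond of the other. The structures make the bookkeeping simple, and partner A is `[CH2-:7]/[N+:4](C)=[CH:1]\C#N`, which bears C1, N4 and C7, and partner B is `C/[CH:5]=[CH:3]/[N+](=O)[O-]`, which bears C3 and C5. In partner A, C1 carries the cyano group, C7 is a bare methylene end, and N4 between them carries a methyl group. In partner B, C3 carries the nitro group and C5 a methyl group. C1-C5 forms and C7-C3 forms, so a five-membered ring closes, as drawn in the product `C[C@@H]1[C@@H](C#N)N(C)C[C@H]1[N+](=O)[O-]`.

The forecaster judged partner A to be the electron-rich molecule and thought that the nitro group would leave partner B short of electrons. With such a pairing it expected an easy climb. It also expected a transition state that comes early, with the new bonds still long.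

On the two lengths the forecaster argued from the substituents. It reasoned that C7 should be the stronger nucleophilic end of partner A, while the cyano group would weaken C1. It thought that attack at C5 would push negative charge onto C3, where the nitro group could take care of it. Yet the forecaster pictured a mismatch, since the weaker end C1 would go to C5 and the stronger end C7 would go to the carbon already bearing the nitro group. The forecaster concluded that the two effects would work against each other and that the lengths should lie near one another. It expected C1-C5 to be the shorter of the two, because the help from the nitro group should count for more than the handicap from the cyano group. As the pairing of ends seemed to the forecaster short of the ideal one, it expected a barrier somewhat above the easiest cases of this kind.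

Now to the computed saddle point, which has the exo shape and shows a single imaginary frequency of 291i cm-1. The path runs in one stage. The optimised structure has C1-C5 measuring 2.35 Å at the transition state. For this bond, the forecast of 2.20 Å for C1-C5 was 0.15 Å too short, which counts as a hit. The other new bond appears as C7-C3 measuring 2.49 Å. The forecast of 2.30 Å for C7-C3 was 0.19 Å too short. At the far end the ring bonds settle to ordinary single-bond values, with C1-C5 measuring 1.55 Å at the product end of the path and C7-C3 measuring 1.53 Å.

Lengths are one way to look at the bonds, bond orders another. A word on terms: by bond order is meant the Wiberg bond order in the IAO basis, by charge the IAO charge, at B3LYP-D3(BJ)/def2-SVP. In the calculation, C1-C5 has made 30% of its change in bond order at the transition state, and C7-C3 has made 21% of its change in bond order. The bonds already present in the two partners can be followed in the same way: the saddle point has C5-C3 with a bond order of 1.53 and C7-N4 with a bond order of 1.44. Over both new bonds, the two forming bonds have made 26% of their change in bond order on average. As to where the saddle point sits on the path, the blind forecast that the transition state would be early holds: this is an early transition state.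

Which way do the electrons move between the two molecules? By the computed charges, partner A has given up 0.19 e of charge at the transition state. The frontier orbitals can be asked the same thing, and there the gap from the HOMO of partner B to the LUMO of partner A at B3LYP-D3(BJ)/def2-SVP, 6.6 eV, is larger than the gap from the HOMO of partner A to the LUMO of partner B at B3LYP-D3(BJ)/def2-SVP, 2.8 eV.

What remains is the energy. On conventions, energies are given in electronic energy at ωB97M-V/def2-TZVP//B3LYP-D3(BJ)/def2-SVP in the gas phase, unless something else is named, and a barrier is counted from the complex of the two partners. Ring closure comes with a reaction energy of -52.7 kcal/mol in electronic energy between the minima at the two ends of the path at ωB97M-V/def2-TZVP//B3LYP-D3(BJ)/def2-SVP in the gas phase. Splitting the climb into its parts is possible only from the free molecules, and there the 8.2 kcal/mol of electronic energy to distort partner A, the 7.3 kcal/mol of electronic energy to distort partner B and the electronic interaction energy of -18.1 kcal/mol between them add up to the barrier of -2.6 kcal/mol in electronic energy above the separated molecules at B3LYP-D3(BJ)/def2-SVP in the gas phase. Counted from the complex, the calculation gives a barrier in electronic energy above the complex of the two partners at ωB97M-V/def2-TZVP//B3LYP-D3(BJ)/def2-SVP in the gas phase that comes to 11.1 kcal/mol. On that height, the blind forecast of 12.0 kcal/mol for the barrier in electronic energy above the complex of the two partners at ωB97M-V/def2-TZVP//B3LYP-D3(BJ)/def2-SVP in the gas phase was 0.9 kcal/mol too high, which counts as a hit.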